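`C[C:2](C)=[O+:1][O-:4].CC(=O)C1([SH:3])CC1`

Can one saddle point carry H3 from S3 to O4 and also join S3 to C2? I start from the drawing: `C[C:2](C)=[O+:1][O-:4].CC(=O)C1([SH:3])CC1>>CC(=O)C1([S:3][C:2](C)(C)[O:1][OH:4])CC1`. As drawn, from left to right, this step is an addition of the S-H bond of a single thiol molecule across a carbonyl oxide, computed in the gas phase. Partner A is `C[C:2](C)=[O+:1][O-:4]`, which bears O1, C2 and O4, and partner B is `CC(=O)C1([SH:3])CC1`, which bears S3 and H3.

I look at partner A. C2 carries two methyl groups and is double-bonded to O1. O1 carries a formal positive charge, and O4, bonded to it, carries a formal negative charge. Now partner B. It has a three-membered ring. One ring carbon bears an acetyl group and the sulfur, and the sulfur bears the hydrogen.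

Next I count the changes. C2-S3 forms. O4-H3 forms. S3-H3 breaks. That makes two bonds formed and one broken. C2-O1 drops to a single bond. In the product, C2 carries its two methyl groups, S3 and O1, and the chain runs on from O1 to O4 to H3.

That leaves me with open questions. How long are these bonds at the saddle point? How far has each come? Which partner gives up charge? What does the shaping of each partner cost?

I begin with geometry. The optimised structure has 2.76 Å for C2-S3 and 1.40 Å for O4-H3 and 1.52 Å for S3-H3 at the transition state. For the bond orders I need a definition: bond orders are Wiberg bond orders in the IAO basis and charges are IAO charges, at B3LYP-D3(BJ)/def2-SVP. The same structure carries a C2-S3 bond order of 0.22 at the transition state, an O4-H3 bond order of 0.30 and an S3-H3 bond order of 0.65. I place it on the path now. On average the three forming and breaking bonds stand at 27% of their change in bond order, and this is an early transition state.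

Back to my opening question. The path runs in one stage. What does the hydrogen do along it? Along the path O4-H3 and S3-H3 change together. The motion at the saddle point comes next. The structure has a single imaginary frequency of 576i cm-1. Of the stretching of the three forming and breaking bonds in the imaginary mode, O4-H3 makes up 62%, and of the stretching of the three forming and breaking bonds in the imaginary mode, S3-H3 makes up 35%.

Now the charge. Partner A has given up 0.05 e of charge at the transition state, and partner B has taken up 0.05 e of charge at the transition state.

Energies come next. Unless the sentence names something else, read every energy as electronic energy at ωB97M-V/def2-TZVP on geometries from B3LYP-D3(BJ)/def2-SVP in the gas phase and every barrier as measured from the separated molecules. What does the shaping cost? The electronic distortion energy of partner B at B3LYP-D3(BJ)/def2-SVP in the gas phase, 7.9 kcal/mol, is smaller than that of partner A, 9.3 kcal/mol. Against that cost stands an electronic interaction energy of -25.5 kcal/mol between the two distorted partners at the transition state at B3LYP-D3(BJ)/def2-SVP in the gas phase.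

How high is the barrier? The calculation gives a barrier that comes to -2.4 kcal/mol in electronic energy above the separated molecules at ωB97M-V/def2-TZVP//B3LYP-D3(BJ)/def2-SVP in the gas phase. I take the complex as my second starting point, and here I have a barrier that comes to 9.2 kcal/mol in electronic energy above the complex of the two partners at ωB97M-V/def2-TZVP//B3LYP-D3(BJ)/def2-SVP in the gas phase. Counted from the separated molecules this barrier is negative: the two first bind to a complex 11.6 kcal/mol below them, and the saddle point still lies below where they started.

Where does the step end? It ends with a reaction energy of -44.4 kcal/mol in electronic energy between the separate, relaxed molecules of the two sides at ωB97M-V/def2-TZVP//B3LYP-D3(BJ)/def2-SVP in the gas phase.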